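The acetoxymethyl member: `CC(=O)OC[N+:3]([BH-:7](C)C)=[CH2:6]>>CC(=O)OC[N:3]([B:7](C)C)[CH3:6]`. The (methoxycarbonyl)methyl member: `COC(=O)C[N+:3]([BH-:7](C)C)=[CH2:6]>>COC(=O)C[N:3]([B:7](C)C)[CH3:6]`. Each of the two reactions drawn here, read from left to right, is a hydride shift from boron to carbon in the Lewis adduct of a borane and an imine.

Between the two structures one thing changes: the group on N3. In the acetoxymethyl member, N3 carries a methylene bonded to the single-bonded oxygen of an acetate ester. In the (methoxycarbonyl)methyl member, N3 carries a methylene bonded to the carbonyl carbon of a methyl ester. Each group is built from the same atoms, with the ester link running the other way round. Everything else is shared. N3 is the imine nitrogen, drawn with a formal plus charge, double-bonded to the terminal methylene carbon C6 and single-bonded to B7. B7 is the borane boron, drawn with a formal minus charge, and it holds two methyl groups and the hydrogen H7. In both reactions H7-C6 forms, B7-H7 breaks, and C6-N3 drops to a single bond. The changed group stands directly on N3, one bond from C6 and one bond from B7, the two atoms that exchange H7. The products carry no formal charges: C6 is a methyl group on N3, and B7 has three neighbours, its two methyl groups and N3, which keeps the changed group.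

The two barriers have one kind of zero: the reactant at its lowest located minimum; no structure is optimised anew for either level: the geometries are those of B3LYP-D3(BJ)/def2-SVP; a gap is called only where it is larger than 1.0 kcal/mol; electronic energy and the gas phase hold for every barrier here. At B3LYP-D3(BJ)/def2-SVP one finds a barrier of 25.4 kcal/mol for the acetoxymethyl member and of 27.3 kcal/mol for the (methoxycarbonyl)methyl member: the acetoxymethyl member has the lower one, by 1.9 kcal/mol. The barriers at ωB97M-V/def2-TZVP are 24.2 kcal/mol for the acetoxymethyl member and 26.4 kcal/mol for the (methoxycarbonyl)methyl member: the acetoxymethyl member has the lower one, by 2.2 kcal/mol. The change from B3LYP-D3(BJ)/def2-SVP to ωB97M-V/def2-TZVP moves the acetoxymethyl member's barrier by -1.2 kcal/mol and the (methoxycarbonyl)methyl member's by -0.9 kcal/mol; the gap between the two, counted as the (methoxycarbonyl)methyl member's barrier less the acetoxymethyl member's, changes from +1.9 kcal/mol to +2.2 kcal/mol, by 0.3 kcal/mol. Over 115 counted pairs, made of 80 reactions of this class, the sizes of the moves have these medians: 0.7 kcal/mol for a barrier, 0.8 kcal/mol for a gap; for eight of ten gaps the move is 1.5 kcal/mol or less; where the gap is called at B3LYP-D3(BJ)/def2-SVP, in 75 pairs, the order holds at ωB97M-V/def2-TZVP in 65, turns in none and is too close to call in 10; this pair is among those counted. For a further pair of this class, take the gap at B3LYP-D3(BJ)/def2-SVP as the estimate of the gap at ωB97M-V/def2-TZVP, usually to within 1.5 kcal/mol; the barriers themselves move no further in this class: 0.7 kcal/mol in the median against 0.8 kcal/mol; the 1.5 kcal/mol comes from the spread of the gaps' moves and holds nothing of the error of either level. Here the gap moves by 0.3 kcal/mol and so lies within the 1.5 kcal/mol that eight of ten keep; the acetoxymethyl member has the lower barrier at B3LYP-D3(BJ)/def2-SVP and at ωB97M-V/def2-TZVP alike: the order holds.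

How often such an estimate holds was counted on some computed cases of the class; for further cases it may hold less often.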